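Look at `C/[N:6]=[C:7]1\[O:3][CH2:8][O:9][CH2:2]1` and ask what a forecaster, with nothing but the drawing, would think first. The forecaster pictured a ring of five atoms falling apart in one go. You can read the bookkeeping off the structures yourself. Three ring bonds are at stake: C7-C2 breaks, C7-O3 breaks, and O9-C8 breaks. What is left over? The fragments are `[C-]#[N+]C` and two molecules of `C=O`, so one molecule becomes three.

How did the reasoning go on from there? The forecaster reasoned that three single bonds would be traded for new pi bonds at a cost in energy. It reasoned that such a costly step should have a late transition state. The forecaster argued that the barrier should exceed that cost by a margin, because the ring would have nothing to release and C7 would be a poor acceptor of the departing electron pairs. On the two bonds at C7, the forecaster thought that O3 could keep donating into C7 while the bond to C2 stretched. The forecaster expected C7-C2 to be the longer of the two at the transition state and C7-O3 the shorter.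

Now to the calculation, geometry before anything else. In the ring you start from, it gives C7-C2 at 1.52 Å at the reactant end of the path, C7-O3 at 1.37 Å and O9-C8 at 1.40 Å. Where do these three stand at the saddle point? There the calculation gives C7-C2 at 1.54 Å and O9-C8 at 1.99 Å and C7-O3 at 2.52 Å at the transition state.

Lengths are one measure; how far has each bond really gone? A word on terms: by bond order is meant the Wiberg bond order in the IAO basis, by charge the IAO charge, at B3LYP-D3(BJ)/def2-SVP. According to the calculation, C7-O3 has made 96% of its change in bond order at the transition state, and O9-C8 has made 71% of its change in bond order. For the third bond, C7-C2 has made 5% of its change in bond order. As an overall figure, on average the three breaking bonds stand at 57% of their change in bond order. The calculation also gives a synchronicity of 0.54 at the transition state, and the path has a single stage.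

Where does the charge go meanwhile? Take the two oxygen atoms. The calculation puts O3 with a charge of -0.36 e at the reactant end of the path and O9 with a charge of -0.39 e. At the saddle point it finds O3 with a charge of -0.56 e at the transition state and O9 with a charge of -0.55 e.

Only now do you need an energy, and a convention for it: unless something else is named, an energy here is an electronic energy at M06-2X/def2-TZVP on geometries from B3LYP-D3(BJ)/def2-SVP in the gas phase, and a barrier is counted from the minimum at the reactant end of the path. How high is the climb? The calculation gives a barrier of 66.2 kcal/mol in electronic energy above the minimum at the reactant end of the path at M06-2X/def2-TZVP//B3LYP-D3(BJ)/def2-SVP in the gas phase. For the whole step it gives a reaction energy of 46.7 kcal/mol in electronic energy between the minima at the two ends of the path at M06-2X/def2-TZVP//B3LYP-D3(BJ)/def2-SVP in the gas phase.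

That leaves the guesses, one at a time. On the height: the blind forecast of 42.0 kcal/mol for the barrier in electronic energy above the minimum at the reactant end of the path at M06-2X/def2-TZVP//B3LYP-D3(BJ)/def2-SVP in the gas phase came out 24.2 kcal/mol too low. On the place of the saddle point along the path: the blind forecast that the transition state would be late does not hold: the saddle point is central. On the carbon-carbon bond: the blind forecast of 2.10 Å for C7-C2 at the transition state came out 0.56 Å too long. On the carbon-oxygen bond at the same carbon: the forecast of 1.90 Å for C7-O3 came out 0.62 Å too short.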